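Notes to self, one saddle point at several levels. The ring comes first: in `CS[C:8](=[S:9])[O:2][C@@H:1](C)[CH2:5]CC=O>>CS[C:8]([SH:9])=[O:2].C/[CH:1]=[CH:5]\CC=O` the reacting atoms at the saddle point form a ring of six, C1, O2, C8, S9, H5 and C5.

As drawn, from left to right, this step is a Chugaev elimination.

Reading the left side: C1 is bonded to O2, O2 to C8, and C8 carries a double bond to S9 and a methylsulfanyl group. C5, next to C1, carries H5. On the right, the former H5 stands on S9 in `CS[C:8](=[O:2])[SH:9]`, and C1 and C5 are the two alkene carbons of `C/[CH:1]=[CH:5]\CC=O`. So H5-S9 forms, while H5-C5 and C1-O2 break. C5-C1 rises to a double bond, O2-C8 rises to a double bond, and C8-S9 drops to a single bond.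

The saddle point and the minima on both sides were optimised at B3LYP-D3(BJ)/def2-SVP, and each other level here is a single point on those geometries. How high is the barrier at that level? What does each other level do to that number, and what becomes of the reaction energy?

What follows is electronic energy at B3LYP-D3(BJ)/def2-SVP in the gas phase, with each barrier counted from the reactant at its lowest located minimum, wherever nothing else is named.

Basis sets first. In electronic energy in the gas phase, the change from B3LYP-D3(BJ)/def2-SVP to B3LYP-D3(BJ)/6-31G(d)//B3LYP-D3(BJ)/def2-SVP moves the barrier, counted from the reactant at its lowest located minimum, by 0.4 kcal/mol: the two values count as about the same. On to the next basis set, where in electronic energy in the gas phase, the change from B3LYP-D3(BJ)/def2-SVP to B3LYP-D3(BJ)/def2-TZVP//B3LYP-D3(BJ)/def2-SVP lowers the barrier, counted from the reactant at its lowest located minimum, by 2.6 kcal/mol.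

Now to the levels that leave out the dispersion term. In electronic energy in the gas phase, the change from B3LYP-D3(BJ)/def2-SVP to B3LYP/6-31G(d)//B3LYP-D3(BJ)/def2-SVP moves the barrier, counted from the reactant at its lowest located minimum, by 0.9 kcal/mol: the two values count as about the same. Taking the dispersion term alone, at B3LYP-D3(BJ)/def2-SVP, in electronic energy, the D3(BJ) dispersion term raises the barrier, counted from the reactant at its lowest located minimum, by 1.3 kcal/mol.

Last, one level built on another functional and another basis set. In electronic energy in the gas phase, the change from B3LYP-D3(BJ)/def2-SVP to M06-2X/6-31G(d)//B3LYP-D3(BJ)/def2-SVP raises the barrier, counted from the reactant at its lowest located minimum, by 8.9 kcal/mol.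

So what are the barriers themselves? At the level of the geometry, the calculation gives a barrier of 36.4 kcal/mol in electronic energy above the reactant at its lowest located minimum at B3LYP-D3(BJ)/def2-SVP in the gas phase. Changing the basis set, there is a barrier of 36.8 kcal/mol in electronic energy above the reactant at its lowest located minimum at B3LYP-D3(BJ)/6-31G(d)//B3LYP-D3(BJ)/def2-SVP in the gas phase, and then a barrier of 33.8 kcal/mol in electronic energy above the reactant at its lowest located minimum at B3LYP-D3(BJ)/def2-TZVP//B3LYP-D3(BJ)/def2-SVP in the gas phase. Leaving out the dispersion term brings a barrier of 35.5 kcal/mol in electronic energy above the reactant at its lowest located minimum at B3LYP/6-31G(d)//B3LYP-D3(BJ)/def2-SVP in the gas phase, and then a barrier of 35.1 kcal/mol in electronic energy above the reactant at its lowest located minimum at B3LYP/def2-SVP//B3LYP-D3(BJ)/def2-SVP in the gas phase. The remaining level stands at a barrier of 45.3 kcal/mol in electronic energy above the reactant at its lowest located minimum at M06-2X/6-31G(d)//B3LYP-D3(BJ)/def2-SVP in the gas phase.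

Now the two sides of the step, taken in the same order of levels. The level of the geometry has a reaction energy that comes to 19.7 kcal/mol in electronic energy between the separate, relaxed molecules of the two sides at B3LYP-D3(BJ)/def2-SVP in the gas phase. Changing the basis set, the calculation has a reaction energy that comes to 22.2 kcal/mol in electronic energy between the separate, relaxed molecules of the two sides at B3LYP-D3(BJ)/6-31G(d)//B3LYP-D3(BJ)/def2-SVP in the gas phase, and then a reaction energy that comes to 13.1 kcal/mol in electronic energy between the separate, relaxed molecules of the two sides at B3LYP-D3(BJ)/def2-TZVP//B3LYP-D3(BJ)/def2-SVP in the gas phase. Leaving out the dispersion term brings a reaction energy that comes to 14.3 kcal/mol in electronic energy between the separate, relaxed molecules of the two sides at B3LYP/6-31G(d)//B3LYP-D3(BJ)/def2-SVP in the gas phase, and then a reaction energy that comes to 11.8 kcal/mol in electronic energy between the separate, relaxed molecules of the two sides at B3LYP/def2-SVP//B3LYP-D3(BJ)/def2-SVP in the gas phase. The remaining level stands at a reaction energy that comes to 25.2 kcal/mol in electronic energy between the separate, relaxed molecules of the two sides at M06-2X/6-31G(d)//B3LYP-D3(BJ)/def2-SVP in the gas phase.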